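Picture yourself in the forecaster's seat. What could it see? The drawn reactant `C[N:6]1[C:3](=O)[O:7][C:9]1=O`, the two drawn products `C[N:6]=[C:3]=O` and `O=[C:9]=[O:7]`, and the list of bonds that change. What could it not see? Any energy, any length, any bond order from the calculation.

Read the structure with me. The reactant is a ring of four atoms: N6, which carries the methyl group, then C3, then O7, then C9, and back to N6. Both ring carbons carry an oxygen outside the ring. N6-C9 breaks and C3-O7 breaks. The ring then falls into two pieces, one holding N6 and C3, the other holding C9 and O7.

How did the forecaster reason from there? The forecaster pictured the lone pair on N6 as the driver of the step. It reasoned that this pair would push toward C3 once C3-O7 began to stretch. O7 was expected to take up negative character as it left, and C9 should absorb that on its way to the small product. The forecaster thought that N6-C9 would be strengthened by the same lone pair, so that this bond should stretch the less of the two. On the position of the saddle point, the forecaster argued that one bond would stand short of its midpoint and the other beyond it, and it concluded that the overall look should be central. For the barrier, the forecaster reasoned that rehybridising the ring atoms and cleaving a polar carbon-oxygen bond with no surrounding medium to help should cost energy.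

Now to the calculation, starting with geometry. The two bonds that break set out from an N6-C9 distance of 1.40 Å at the reactant end of the path and a C3-O7 distance of 1.41 Å. Where is N6-C9 at the top of the path? The optimised saddle point has an N6-C9 distance of 1.64 Å at the transition state. The forecast of 1.66 Å for N6-C9 is 0.02 Å longer than the calculated value and counts as a hit. And the other bond? The same structure shows a C3-O7 distance of 2.07 Å. On this length, the forecast of 2.00 Å for C3-O7 is 0.07 Å shorter than the calculated value and counts as a hit.

You will want to know that this structure is a true saddle point. Its vibrational analysis yields a single imaginary frequency of 541i cm-1, and of the stretching of the two breaking bonds in the imaginary mode, C3-O7 makes up 60%.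

Lengths are one ruler; bond orders are another. A word on definitions: the bond orders are of Wiberg's kind, in the IAO basis and the charges are IAO charges, at B3LYP-D3(BJ)/def2-SVP. How far has each bond come? By this ruler, N6-C9 has covered 44% of the way to its product bond order at the transition state, while C3-O7 has covered 76% of the way to its product bond order. The other two ring bonds appear as C9-O7 with a bond order of 1.47 and N6-C3 with a bond order of 1.51. For the pair that breaks, the two breaking bonds have made 60% of their change in bond order on average. That brings us to the position of the saddle point: the blind forecast that the transition state would be central holds: this is a central transition state.

Only the energies remain, and they need a convention. Note it once: what follows is electronic energy at ωB97M-V/def2-TZVP on geometries from B3LYP-D3(BJ)/def2-SVP in the gas phase wherever nothing else is named, with each barrier counted from the minimum at the reactant end of the path. What lies at the far end of the path? The fragmentation comes with a -12.6 kcal/mol reaction energy in electronic energy between the minima at the two ends of the path at ωB97M-V/def2-TZVP//B3LYP-D3(BJ)/def2-SVP in the gas phase. How high is the climb? A look at the geometry level itself yields a barrier of 19.4 kcal/mol in electronic energy above the minimum at the reactant end of the path at B3LYP-D3(BJ)/def2-SVP in the gas phase. A second functional on the same structures has a barrier of 22.4 kcal/mol in electronic energy above the minimum at the reactant end of the path at M06-2X/def2-TZVP//B3LYP-D3(BJ)/def2-SVP in the gas phase. The reference method arrives at a barrier of 21.5 kcal/mol in electronic energy above the minimum at the reactant end of the path at ωB97M-V/def2-TZVP//B3LYP-D3(BJ)/def2-SVP in the gas phase. As to the height, the blind forecast of 36.0 kcal/mol for the barrier in electronic energy above the minimum at the reactant end of the path at ωB97M-V/def2-TZVP//B3LYP-D3(BJ)/def2-SVP in the gas phase lies 14.5 kcal/mol over the calculated value.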